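`C=C/[CH:7]=[CH:9]\[CH:3]=[CH:2]/[CH2:5]C1CCC1>>C=C[CH2:7]/[CH:9]=[CH:3]\[CH:2]=[CH:5]\C1CCC1`

`C=C/[CH:7]=[CH:9]\[CH:3]=[CH:2]/[CH2:5]CO>>C=C[CH2:7]/[CH:9]=[CH:3]\[CH:2]=[CH:5]\CO`

The two reactions shown share their class: either one, taken from left to right as drawn, is a [1,5]-sigmatropic hydrogen shift.

One group separates the two structures: the cyclobutyl member bears a cyclobutyl ring at C5, and the hydroxymethyl member bears a hydroxymethyl group at that carbon. On the left-hand side, each member is an open chain of three conjugated double bonds that starts at a terminal vinyl group and ends at C2, where the saturated carbon C5, holding H5, is attached. On the right-hand side, each member holds a terminal vinyl group, the saturated carbon C7, now holding the former H5, and a conjugated diene spanning C9 to C5. The right-hand side has the bond H5-C7, which the left-hand side lacks, and H5-C5 is gone. C5-C2 rises to a double bond, C3-C9 rises to a double bond, C2-C3 drops to a single bond and C9-C7 drops to a single bond. The varied group sits on C5 on both sides, directly on an atom whose bonds change: on the left-hand side beside H5, on the right-hand side at one end of the diene. In the cyclobutyl member, a ring carbon is attached to C5; in the hydroxymethyl member, a methylene carbon is attached there, and the oxygen stands one atom further off.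

A reaction energy is, for both members, the difference between the reactant and the product, each at its lowest located minimum, left-hand side subtracted from right-hand side; lower means more negative or less positive, and a lower member is named only where the two differ by more than 1.0 kcal/mol; the four numbers rest on the structures optimised in the gas phase; only the medium changes; the reaction energies stay electronic and at B3LYP-D3(BJ)/def2-SVP.

For the reaction energy in the gas phase the calculation returns 4.9 kcal/mol for the cyclobutyl member and 6.7 kcal/mol for the hydroxymethyl member: a difference of 1.8 kcal/mol, and the cyclobutyl member lies lower.

In a conductor-like polarizable continuum model of acetonitrile the cyclobutyl member shows a reaction energy of 5.0 kcal/mol, the hydroxymethyl member one of 6.0 kcal/mol; with a difference of 1.0 kcal/mol no lower member is named.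

The hydroxymethyl member's reaction energy less the cyclobutyl member's equals the energy of an exchange on paper, in which the hydroxymethyl member's reaction runs forwards and the cyclobutyl member's backwards.

The cyclobutyl member's reaction energy shifts by +0.1 kcal/mol between the gas phase and the conductor-like model of acetonitrile; the hydroxymethyl member's shifts by -0.7 kcal/mol; with its sign, the difference is +1.8 kcal/mol before and +1.0 kcal/mol after the change, 0.8 kcal/mol apart.

For this class the count runs over 206 pairs, which draw on 137 reactions: 0.3 kcal/mol is the median size of a difference's change, 0.3 kcal/mol that of a reaction energy's shift; in eight pairs out of ten the change is 0.8 kcal/mol or less; of 120 pairs with a lower member in the gas phase, that member is still the lower in the conductor-like model of acetonitrile in 91, the other one in none, and the call is too close in 29; this pair was itself counted for the class.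

Looking ahead to the next pair of this class, the difference in the gas phase serves as the estimate in the conductor-like model of acetonitrile, to within 0.8 kcal/mol eight times out of ten; of the 120 ranked pairs the ranking survives in 91; in this class one reaction energy alone shifts no more than a difference changes: 0.3 kcal/mol against 0.3 kcal/mol in the median; what is measured is the change of medium, not the error of the continuum model.

The rule, applied to this pair, misses by 0.8 kcal/mol, within the 0.8 kcal/mol allowed; and a ranking is possible in the gas phase (the cyclobutyl member lower) but not in the conductor-like model of acetonitrile.

How often such an estimate holds was counted on some computed cases of the class; for further cases it may hold less often.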